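`N[C:5]1=[CH:7]O[C:4](=O)[NH:8]C1`

Student: How much does the barrier of this ring contraction move when the level of theory is changed?

Start with the bonds. C4-C7 forms and N8-C5 forms, while N8-C4 breaks; C5-C7, drawn double in the reactant, drops to a single bond. The whole step is `N[C:5]1=[CH:7]O[C:4](=O)[NH:8]C1>>N[C@@:5]1([C@H:7]2O[C:4]2=O)C[NH:8]1`.

Now read the structures. The reactant `N[C:5]1=[CH:7]O[C:4](=O)[NH:8]C1` is one ring of six atoms. In it the carbonyl carbon C4 carries the ring oxygen on one side and N8 on the other, and that oxygen is bonded to C7. C5 bears the amino group and is linked to N8 through a methylene group. The product `N[C@@:5]1([C@H:7]2O[C:4]2=O)C[NH:8]1` has two rings of three atoms each. One holds C7, the oxygen and C4. The other holds C5, the methylene carbon and N8. C5-C7 is what joins the two small rings.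

At the saddle point the reacting atoms C4, C7, C5 and N8 form a ring of four atoms. The four changes belong to the same step, so there is a single climb to ask about.

Before any energy, the convention: barriers are counted from the minimum at the reactant end of the path; unless something else is named they are given in electronic energy, in the gas phase, at B3LYP-D3(BJ)/def2-SVP.

How high is the climb at the level where the geometries were found? The answer for this step is a barrier of 91.5 kcal/mol in electronic energy above the minimum at the reactant end of the path at B3LYP-D3(BJ)/def2-SVP in the gas phase. Where does the path end? The product minimum comes with a reaction energy of 58.4 kcal/mol in electronic energy between the minima at the two ends of the path at B3LYP-D3(BJ)/def2-SVP in the gas phase.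

What happens when the dispersion term is left away and everything else stays? A single point then yields a barrier of 91.6 kcal/mol in electronic energy above the minimum at the reactant end of the path at B3LYP/def2-SVP//B3LYP-D3(BJ)/def2-SVP in the gas phase, along with a reaction energy of 57.7 kcal/mol in electronic energy between the minima at the two ends of the path at B3LYP/def2-SVP//B3LYP-D3(BJ)/def2-SVP in the gas phase. As for the difference, at B3LYP-D3(BJ)/def2-SVP, in electronic energy, the D3(BJ) dispersion term moves the barrier, counted from the minimum at the reactant end of the path, by 0.1 kcal/mol, which counts as about the same.

And what of the third level, which has its own name for both method and basis set? For the climb the computed value is a barrier of 92.2 kcal/mol in electronic energy above the minimum at the reactant end of the path at M06-2X/def2-TZVP//B3LYP-D3(BJ)/def2-SVP in the gas phase. For the two ends of the path this level has a reaction energy of 51.4 kcal/mol in electronic energy between the minima at the two ends of the path at M06-2X/def2-TZVP//B3LYP-D3(BJ)/def2-SVP in the gas phase. Set against the geometry's own level, in electronic energy in the gas phase, the change from B3LYP-D3(BJ)/def2-SVP to M06-2X/def2-TZVP//B3LYP-D3(BJ)/def2-SVP moves the barrier, counted from the minimum at the reactant end of the path, by 0.7 kcal/mol, which counts as about the same.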